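`CC[C:8]#[N+:5][CH2-:3].CS/[CH:6]=[CH:2]/C`

The ylide carries an ethyl group on C8, and its other end, C3, is a methylene; the alkene carries a methylthio group on C6 and a methyl group on C2, each carbon also holding one hydrogen, and these two groups are drawn trans across the double bond: `CC[C:8]#[N+:5][CH2-:3].CS/[CH:6]=[CH:2]/C>>CC[C:8]1=[N:5][CH2:3][C@H:6](SC)[C@H:2]1C`. The step drawn here, read from left to right, is a 1,3-dipolar cycloaddition of a nitrile ylide to an alkene. In the ylide the atoms C8, N5 and C3 form an open chain. C8 is triple-bonded to N5, which bears the formal positive charge, and C3 bears the formal negative charge. Each end of this chain is a carbon that bonds to one carbon of the alkene: C8 to C2, the carbon with the methyl group, and C3 to C6, the carbon with the sulfur. Two bonds form, C8-C2 and C3-C6, and C2-C6 drops to a single bond. The triple bond at C8 becomes a double bond to N5, and both formal charges are gone. The product `CC[C:8]1=[N:5][CH2:3][C@H:6](SC)[C@H:2]1C` has a new ring of five atoms, in which C2 and C6 are saturated stereocentres, each bearing its group and one hydrogen. The two barriers are taken from the separated molecules; one level serves throughout, B3LYP-D3(BJ)/def2-SVP, for geometries and harmonic frequencies too; free energies are for ideal gases at 1 atm each, 298.15 K; in this class two molecules meet at the saddle point. A free energy of activation holds more than the electronic barrier: the changes in zero-point energy and thermal enthalpy, and the entropy change times minus the temperature. This step's barrier is 6.4 kcal/mol in electronic energy and 18.9 kcal/mol in free energy: a correction of +12.5 kcal/mol. +11.9 kcal/mol is the entropy term by itself: where two molecules moved and turned freely, one unit does so at the saddle point, and the rest has become vibration. 250 steps of the class are counted: their median correction is +13.2 kcal/mol, and four of five run from +12.6 kcal/mol to +13.9 kcal/mol; this step's correction lies under that range. To estimate a further step of this class, add 13.2 kcal/mol to its electronic barrier and expect to be within 0.7 kcal/mol, as for at least four in five counted steps. Applied here the rule yields 19.6 kcal/mol, the calculation 18.9 kcal/mol; that leaves 0.7 kcal/mol, which is inside the margin; the margin is the greater distance from the median to an end of the range, so a step past the end nearer the median may still fall inside it.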